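Look at the drawing with me: `N#C[C:3]([CH:4]=[CH2:5])=[CH2:2].CCOC(=O)[C:1]#[CH:6]>>CCOC(=O)[C:1]1=[CH:6][CH2:5][CH:4]=[C:3](C#N)[CH2:2]1`. What sits on or next to the reacting atoms? A cyano group stands on C3, right beside the methylene end C2, while C5 is the other methylene end and C4 carries one hydrogen. On the other molecule an ester group stands on the alkyne carbon C1, and C6 carries one hydrogen. Which bonds must change? C5-C6 forms and C2-C1 forms, so a ring of six carbon atoms closes in the product. C4-C3 rises to a double bond, C5-C4 and C3-C2 drop to single bonds, and the triple bond C6-C1 becomes a double bond.

As drawn, from left to right, this step is a Diels-Alder reaction with an alkyne as the dienophile.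

Turning an acyl group about its bond to the alkyne carbon can give more than one saddle point, and only one of them is given here, so its barrier is not shown to be the lowest; in a check of twelve reactions of ester and ketone alkynes (b3lyp-d3bj with def2-svp, three starts each, one group turned) two or three were found, the next about as high as the lowest on ten.

What could you say from the drawing alone? The forecaster reasoned that the ester group should make the alkyne a good electron acceptor. It reasoned that the cyano group on C3 would deplete the diene. The forecaster thought the usual match of donor and acceptor would be weakened. One would then expect a barrier somewhat above that of plain butadiene with this alkyne. For the overall energy, the forecaster expected a strongly downhill exchange of two pi bonds for two new sigma bonds. It also expected the two substituents to roughly cancel, since each group should end up on a ring double bond.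

Now for the calculation. How high is the barrier? First fix the terms: the setting, unless another is named: electronic energy, ωB97M-V/def2-TZVP//B3LYP-D3(BJ)/def2-SVP, the gas phase, with a barrier measured from the separated molecules. The calculation gives a 17.3 kcal/mol barrier at ωB97M-V/def2-TZVP//B3LYP-D3(BJ)/def2-SVP in the gas phase, in electronic energy, above the separated molecules.

The blind forecast of 23.0 kcal/mol for the barrier in electronic energy above the separated molecules at ωB97M-V/def2-TZVP//B3LYP-D3(BJ)/def2-SVP in the gas phase proved 5.7 kcal/mol too high.

That is one barrier of this saddle point, and you can quote others. Zero-point energy is the vibrational energy that a molecule keeps even at absolute zero. The next rung of the ladder is an 18.3 kcal/mol barrier at ωB97M-V/def2-TZVP//B3LYP-D3(BJ)/def2-SVP in the gas phase, in electronic energy with zero-point energy, above the separated molecules. What comes after it? Here you find a 17.8 kcal/mol barrier at ωB97M-V/def2-TZVP//B3LYP-D3(BJ)/def2-SVP in the gas phase, in enthalpy, above the separated molecules. And the step beyond that? The ladder continues with a 30.9 kcal/mol barrier at ωB97M-V/def2-TZVP//B3LYP-D3(BJ)/def2-SVP in the gas phase, in free energy (harmonic, 1 atm), above the separated molecules. What if you treat the low modes differently? You then read a 31.9 kcal/mol barrier at ωB97M-V/def2-TZVP//B3LYP-D3(BJ)/def2-SVP in the gas phase, in free energy (low modes after Grimme, 1 atm), above the separated molecules. And the standard state? Change it and the figure is a 29.0 kcal/mol barrier at ωB97M-V/def2-TZVP//B3LYP-D3(BJ)/def2-SVP in the gas phase, in free energy (harmonic, 1 M), above the separated molecules. The same change on the other treatment gives a 30.0 kcal/mol barrier at ωB97M-V/def2-TZVP//B3LYP-D3(BJ)/def2-SVP in the gas phase, in free energy (low modes after Grimme, 1 M), above the separated molecules.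

From where have you been counting? Every barrier so far starts from the separated molecules. The two partners also form a complex, and that minimum is a starting point of its own. Count from it and you have a 19.4 kcal/mol barrier at ωB97M-V/def2-TZVP//B3LYP-D3(BJ)/def2-SVP in the gas phase, in electronic energy, above the complex of the two partners. The same zero also carries a 22.0 kcal/mol barrier at ωB97M-V/def2-TZVP//B3LYP-D3(BJ)/def2-SVP in the gas phase, in free energy (low modes after Grimme, 1 atm), above the complex of the two partners.

Where does the step lead? The path has a reaction energy of -70.3 kcal/mol at ωB97M-V/def2-TZVP//B3LYP-D3(BJ)/def2-SVP in the gas phase, in electronic energy, between the minima at the two ends of the path. The smaller basis gives a reaction energy of -71.0 kcal/mol at B3LYP-D3(BJ)/def2-SVP in the gas phase, in electronic energy, between the minima at the two ends of the path. The free molecules give a reaction energy of -72.4 kcal/mol at ωB97M-V/def2-TZVP//B3LYP-D3(BJ)/def2-SVP in the gas phase, in electronic energy, between the separate, relaxed molecules of the two sides.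

The blind forecast of -52.0 kcal/mol for the reaction energy in electronic energy between the separate, relaxed molecules of the two sides at ωB97M-V/def2-TZVP//B3LYP-D3(BJ)/def2-SVP in the gas phase proved 20.4 kcal/mol too high.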